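Here is today's problem. Take the reaction `C[C@@H:6]([OH:3])[CH2:7][C:8](N)=O>>C[CH:6]=[CH2:7].N[C:8](=O)[OH:3]`. How high is the barrier, and how long are C8-O3, C7-C8 and C6-O3 at the transition state? Unless something else is named, an energy here is an electronic energy at B3LYP-D3/TZVP in the gas phase, and a barrier is counted from the reactant as the data set optimised it on its own. The energies are the RGD1 data set's own, at B3LYP-D3/TZVP; the set assigned the saddle point to this reaction with a trained classifier and reports no path followed from it at a DFT level; bond orders and charges are ours, at B3LYP-D3(BJ)/def2-SVP on the data set's geometries.

Now the solution, and you begin with the drawn structures. The reactant `C[C@@H:6]([OH:3])[CH2:7][C:8](N)=O` is a chain: C6 carries a methyl group and the hydroxyl oxygen O3, C7 is the methylene next to it, and C8 is the amide carbon. On the product side you find `C[CH:6]=[CH2:7]` and `N[C:8](=O)[OH:3]`. Which bonds differ between the two pictures? O3 sits on C8 in the product, so C8-O3 forms. The amide carbon is no part of the alkene, so C7-C8 breaks. The alkene carries no oxygen, so C6-O3 breaks. And C6-C7 rises to a double bond. The hydrogen on O3 stays where it is.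

What kind of transition state does that make? Count the reacting atoms: O3, C6, C7, C8. They form a ring of four atoms, with the hydroxyl group handed across it between two carbons.

How long are the three forming and breaking bonds in that ring? The calculation gives lengths of 1.64 Å for C8-O3 and 1.84 Å for C7-C8 and 1.97 Å for C6-O3 at the transition state.

How far has each bond come at the saddle point? You need a yardstick for that: charges are IAO charges and bond orders are Wiberg bond orders in the IAO basis, at B3LYP-D3(BJ)/def2-SVP on the data set's geometries. On each bond's share: C8-O3 has made 59% of its change in bond order at the transition state, C7-C8 has made 43% of its change in bond order, and C6-O3 has made 62% of its change in bond order. Which of the two breaking bonds keeps what at this point? Here the bond order of C6-O3 at the transition state, 0.37, is smaller than that of C7-C8, 0.55. And the bond that becomes the alkene? The calculation gives a C6-C7 bond order of 1.27 at the transition state. Where does that place the saddle point between the two sides? On average the three forming and breaking bonds have made 55% of their change in bond order on average, and the saddle point is central.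

Is charge spread unevenly over the four ring atoms? The calculation gives a charge of 0.53 e on C8 at the transition state and a charge of -0.55 e on O3. For the two carbons of the alkene it gives a charge of -0.38 e on C7 and a charge of 0.10 e on C6.

Now the question you were asked: how high is the climb? The calculation gives a barrier of 69.7 kcal/mol in electronic energy at B3LYP-D3/TZVP in the gas phase (above the reactant as the data set optimised it on its own). How do the two sides compare in energy? It gives a reaction energy of 18.4 kcal/mol in electronic energy at B3LYP-D3/TZVP in the gas phase (between the molecules of the two sides, each as the data set optimised it on its own). And the way back? For that it gives a reverse barrier of 51.3 kcal/mol in electronic energy at B3LYP-D3/TZVP in the gas phase (above the separate products, each as the data set optimised it on its own).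

Answer: a barrier of 69.7 kcal/mol in electronic energy at B3LYP-D3/TZVP in the gas phase (above the reactant as the data set optimised it on its own); C8-O3 at 1.64 Å and C7-C8 at 1.84 Å and C6-O3 at 1.97 Å at the transition state.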